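Which bonds have to be made and broken here, and between which labelled atoms? Read them off the reaction as drawn: `Cc1ccc(/[N:5]=[CH:4]/[O:2][c:8]2ccccc2)cc1>>Cc1ccc([N:5]([CH:4]=[O:2])[c:8]2ccccc2)cc1`. As drawn, from left to right, this step is a Chapman rearrangement.

Take the answer from the drawing. C8-N5 forms and C8-O2 breaks: C8 passes from O2 to N5. What is C8? It is a ring carbon of an unsubstituted phenyl group, and on the left it is bonded to O2, which is bonded in turn to C4. What else do you find on the left? C4 carries one hydrogen, a single bond to O2 and a double bond to N5. N5 carries a tolyl ring, with the methyl group para to the nitrogen. Read from one aryl ring to the other, the reactant is a chain: C8, O2, C4, N5, then the tolyl ring.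

Now the right-hand side. What has become of N5? It has three single bonds, to C8, to C4 and to the tolyl ring. C4-N5 drops to a single bond, and O2-C4 rises to a double bond. And O2? On the left it has two single bonds, to C8 and to C4; on the right it is a carbonyl oxygen bonded to C4 alone. C4, its hydrogen and O2 make up a formyl group on N5. The product is a formamide with two different aryl groups on its nitrogen, and neither structure carries a formal charge.

The barriers told here are electronic energies, all at B3LYP-D3(BJ)/def2-SVP; a solvent model enters by single points alone, on the geometries optimised in the gas phase; every barrier is taken from the reactant at its lowest located minimum. From the gas phase to a conductor-like polarizable continuum model of toluene this step's barrier goes from 44.5 kcal/mol to 43.3 kcal/mol: the change of medium shifts the barrier by -1.2 kcal/mol. Across the 151 steps counted in this class, the median of the shifts is -1.1 kcal/mol, and -1.9 kcal/mol to -0.6 kcal/mol is the span of eight in ten; this step belongs to those counted and lies within that span. For a further step that belongs to this class, its barrier in the gas phase less 1.1 kcal/mol stands for the one in the conductor-like model of toluene, plus or minus 0.8 kcal/mol, the span's greatest distance from the median; the margin is on the shift alone, not on how true the continuum model is; with 0.8 kcal/mol of margin on 1.1 kcal/mol, eight cases of ten share the sign of the shift, while its size runs from -1.9 kcal/mol to -0.6 kcal/mol. For the step at hand, 44.5 kcal/mol less 1.1 kcal/mol gives 43.4 kcal/mol, beside 43.3 kcal/mol computed in the conductor-like model of toluene; the gap, 0.1 kcal/mol, lies inside the margin; with nothing taken off the gap would be 1.2 kcal/mol.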